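`C[B:5](C)[CH2:1]/[CH:6]=[CH:9]/C1CC1`

The question is which bonds change in the step below, between which atoms, and how high its barrier stands.

Two methyl groups sit on boron B5, and a cyclopropyl group sits on C9 in the step as drawn: `C[B:5](C)[CH2:1]/[CH:6]=[CH:9]/C1CC1>>C[B:5](C)[C@@H:9](C1CC1)[CH:6]=[CH2:1]`. As drawn, from left to right, this step is a 1,3-borotropic shift of an allylboron compound.

In the reactant, B5 carries three carbon groups: the two methyl groups and the methylene carbon C1. C1 holds two hydrogens and is joined to C6. C6 holds one hydrogen and stands in a double bond to C9, the alkene carbon that is not bonded to C1. C9 holds one hydrogen beside its cyclopropyl group. That group is a ring of three carbons, drawn the same on both sides of the reaction. The double bond is drawn trans: the methylene carbon and the cyclopropyl group stand on opposite sides of it. Boron bears no fourth group, and neither side of the step shows a formal charge.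

Four bonds change. B5-C1 breaks, and B5-C9 forms. C1-C6 rises to a double bond, and C6-C9 drops to a single bond. The two methyl groups stay on boron, and every hydrogen stays on its carbon.

The product is an isomer of the reactant. New in it are the B5-C9 bond and a terminal vinyl group made of C6 and C1. C9 now bears B5, C6, a hydrogen and the cyclopropyl group: four different groups, which make it a stereocentre, drawn with one configuration. B5 again carries three carbon groups.

B3LYP-D3(BJ)/def2-SVP for energies, geometries and harmonic frequencies alike, an ideal gas at 298.15 K and 1 atm; in this class one molecule passes through the saddle point, and barriers count from the reactant at its lowest located minimum. A Gibbs free energy of activation adds to the electronic barrier the changes in zero-point energy, thermal enthalpy and, times minus the temperature, entropy. 16.2 kcal/mol in electronic energy, 19.4 kcal/mol in free energy: a correction of +3.2 kcal/mol. One molecule keeps its translation and nearly all its rotation: the entropy term alone comes to +3.4 kcal/mol. 131 reactions of the class are counted: their median correction is +2.8 kcal/mol, and four of five run from +1.4 kcal/mol to +4.1 kcal/mol; here it lies inside that range. A margin of 1.4 kcal/mol around the electronic barrier plus 2.8 kcal/mol took in at least four in five of these reactions: keep it for a further reaction. 16.2 kcal/mol plus 2.8 kcal/mol makes 19.0 kcal/mol; computed: 19.4 kcal/mol; the gap, 0.4 kcal/mol, lies inside the margin.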